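The ring of atoms in which the bonds change is assembled from the two molecules of this reaction: `Cl[c:5]1o[cH:7][cH:8][cH:3]1.COC(=O)[C:2](Cl)=[CH2:6]>>COC(=O)[C@:2]1(Cl)[C@@:5]2(Cl)O[C@H:7]([CH:8]=[CH:3]2)[CH2:6]1`. As drawn, from left to right, this step is a Diels-Alder reaction. At the saddle point that ring holds six atoms: C5, C3, C8 and C7 from one molecule, C2 and C6 from the other. The molecule that supplies the four ring carbons is a chlorofuran. In its five-membered ring an oxygen links C5 and C7; C5 bears chlorine, C7 bears hydrogen, and C5-C3 and C8-C7 are drawn as double bonds. The other molecule is an acrylate ester: C2 bears chlorine and the methoxycarbonyl group, and C2-C6 is its double bond, with C6 a methylene end. The transition state is endo, with methoxycarbonyl as the reference group, and s-cis. Two bonds form: C5-C2 and C7-C6. C5-C3, C8-C7 and C2-C6 each drop to a single bond, and C3-C8 rises to a double bond. New in the product is a six-membered carbon ring bridged by the oxygen. C5 now bears chlorine, the oxygen and C2; C2 bears chlorine, the ester group, C5 and C6; C7 bears hydrogen, the oxygen and C6. The two barriers told here count from the separated molecules; in this class two molecules meet at the saddle point; all at B3LYP-D3(BJ)/def2-SVP, geometries and harmonic frequencies too, as ideal gases at 298.15 K and 1 atm each. To the electronic barrier are added the changes in zero-point energy and thermal enthalpy and the entropy term, which is minus the temperature times the change in entropy. The electronic barrier of this step, 12.4 kcal/mol, becomes 26.9 kcal/mol in free energy: the correction amounts to +14.5 kcal/mol. Taken alone the entropy term amounts to +13.9 kcal/mol; joining two freely moving molecules into one unit at the saddle point trades translation and rotation for vibration. 3,917 steps counted for the class: a median correction of +15.0 kcal/mol, four in five between +14.2 kcal/mol and +15.8 kcal/mol; this step's correction lies inside that range. With only the electronic barrier of a further step in hand: add 15.0 kcal/mol, keep 0.8 kcal/mol as margin; at least four of five counted steps lay inside. This step's own sum, 27.4 kcal/mol, misses the computed 26.9 kcal/mol by 0.5 kcal/mol: inside the margin.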